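Put yourself where the forecaster stood. You have the two structures, the bonds that change, the level, the medium and the question, and you have no number of the calculation. Here is the reaction: `O=c1o[cH:9][c:4](Cl)[cH:7][cH:5]1.COC(=O)[C:1]#[C:2]C(F)(F)F>>COC(=O)[C:1]1=[C:2](C(F)(F)F)[C@@H:5]2C(=O)O[C@H:9]1[C:4](Cl)=[CH:7]2`.

As drawn, from left to right, this step is a Diels-Alder reaction of a 2-pyrone with an alkyne. Partner A is `O=c1[cH:5][cH:7][c:4](Cl)[cH:9]o1`, which bears C4, C5, C7 and C9, and partner B is `COC(=O)[C:1]#[C:2]C(F)(F)F`, which bears C1 and C2.

What can you read off the drawing? Partner A is a six-membered ring. C9 sits next to the ring oxygen, C5 sits next to the carbonyl carbon, and a chlorine stands on C4. In partner B, C1 bears the ester group and C2 bears the trifluoromethyl group. Two bonds form, C5-C2 and C9-C1, and C7-C4 rises to a double bond, while C2-C1 drops from a triple to a double bond, and C5-C7 and C4-C9 drop to single bonds.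

What would somebody make of this with only those structures in hand? The forecaster reasoned that the ester and trifluoromethyl groups would lower the empty orbital of the alkyne. It mistook C9 for the more strongly donating end of the diene, which in this pyrone is C5. On that mistaken premise, it judged C5 to be the poorer donor. The forecaster concluded that C9-C1 should be the shorter forming bond and that C5-C2 should stay longer. It reasoned that the chlorine on C4 would raise the barrier somewhat and that the activated alkyne would offset this. It expected the transition state to be central.

Now open the calculation and go to the saddle point. Take the bond between C5 and C2. The optimised structure has C5-C2 measuring 2.23 Å at the transition state. The forecast of 2.45 Å for C5-C2 came out 0.22 Å too long. And the bond between C9 and C1? Here the saddle point shows C9-C1 measuring 2.28 Å. The forecast of 2.20 Å for C9-C1 came out 0.08 Å too short, which counts as a hit. For comparison, the closed bicycle has C5-C2 measuring 1.52 Å at the product end of the path and C9-C1 measuring 1.53 Å.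

Switch from distances to electrons. By bond order is meant the Wiberg bond order in the IAO basis, by charge the IAO charge, at B3LYP-D3(BJ)/def2-SVP. The two new bonds show C5-C2 with a bond order of 0.32 at the transition state and C9-C1 with a bond order of 0.28. Around the ring you meet C7-C4 with a bond order of 1.40, C5-C7 with a bond order of 1.40 and C4-C9 with a bond order of 1.36. On the alkyne sits C2-C1 with a bond order of 2.37.

How far has each new bond travelled? C5-C2 has made 32% of its change in bond order, and C9-C1 has made 29% of its change in bond order. On average the two forming bonds stand at 30% of their change in bond order. The blind forecast that the transition state would be central does not hold: this is an early transition state. Along the path the bonds change in one stage, and along the path C5-C2 and C9-C1 change together.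

What passes between the partners? Look at their frontier orbitals: the gap from the HOMO of partner A to the LUMO of partner B at B3LYP-D3(BJ)/def2-SVP, 4.7 eV, is smaller than the gap from the HOMO of partner B to the LUMO of partner A at B3LYP-D3(BJ)/def2-SVP, 6.2 eV. At the saddle point, partner A has given up 0.13 e of charge at the transition state, and partner B has taken up 0.13 e of charge at the transition state.

That leaves the energy. Barriers are counted from the separated molecules; unless something else is named they are given in electronic energy, in the gas phase, at ωB97M-V/def2-TZVP//B3LYP-D3(BJ)/def2-SVP. Comparing the two sides of the reaction, you get a reaction energy of -49.6 kcal/mol in electronic energy between the separate, relaxed molecules of the two sides at ωB97M-V/def2-TZVP//B3LYP-D3(BJ)/def2-SVP in the gas phase.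

Does a continuum around the molecules move the climb? Going from the gas phase to the SMD (solvation model based on density) continuum model of acetonitrile at B3LYP-D3(BJ)/def2-SVP, in electronic energy, moves the barrier, counted from the separated molecules, by 0.1 kcal/mol, which counts as about the same. Going from the gas phase to the SMD (solvation model based on density) continuum model of toluene at B3LYP-D3(BJ)/def2-SVP, in electronic energy, moves the barrier, counted from the separated molecules, by 0.7 kcal/mol, which counts as about the same.

And how high is the climb itself? With the saddle point and the minima on both sides kept as optimised at B3LYP-D3(BJ)/def2-SVP, the barrier in electronic energy above the separated molecules in the gas phase comes to 10.7 kcal/mol at B3LYP-D3(BJ)/def2-SVP, 15.0 kcal/mol at B3LYP-D3(BJ)/def2-TZVP, 13.2 kcal/mol at M06-2X/6-31G(d), 16.8 kcal/mol at ωB97X-D/6-311+G(d,p) and 15.7 kcal/mol at ωB97M-V/def2-TZVP. The blind forecast of 22.0 kcal/mol for the barrier in electronic energy above the separated molecules at ωB97M-V/def2-TZVP//B3LYP-D3(BJ)/def2-SVP in the gas phase came out 6.3 kcal/mol too high.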